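In `COC(OC)[C@@:9]1(C)[CH2:2][O:5][C:3]1=O>>COC(OC)[C:9](C)=[CH2:2].O=[C:3]=[O:5]`, what happens to C9-C3 and C2-O5, the two bonds that have to break, and what is new on the product side?

As drawn, from left to right, this step is a loss of carbon dioxide from a beta-lactone ([2+2] cycloreversion to an alkene).

Both of the bonds you name belong to the ring of the reactant, `COC(OC)[C@@:9]1(C)[CH2:2][O:5][C:3]1=O`, and both are gone on the product side. That ring has four atoms: three carbons and one oxygen. C3 is the carbonyl carbon of the lactone, O5 is the ring oxygen on it, and C2 is a methylene carbon. C9 is a stereocentre as drawn; it carries a methyl group and a dimethoxymethyl group, an acetal carbon with two methoxy groups on it.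

The product side has two molecules. One is the alkene `[CH2:2]=[C:9](C)C(OC)OC`, which holds C9 and C2, with C2 as its methylene end and C9 now an alkene carbon. The other is carbon dioxide, `O=[C:3]=[O:5]`, which holds C3 and O5. Each bond that changes in the other direction joins two atoms that are already bonded in the reactant. C9-C2 rises to a double bond, and O5-C3 rises to a double bond. In carbon dioxide, O5 and the former carbonyl oxygen are drawn alike, each doubly bonded to C3.

For both reaction energies the reactant side's energy is taken off the product side's: a difference between the separate, relaxed molecules of the two sides; throughout this class one molecule becomes two; everything here is at B3LYP-D3(BJ)/def2-SVP in the gas phase, the geometries and harmonic frequencies too; free energies are for ideal gases at 298.15 K, each species at 1 atm.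

The electronic reaction energy of this step, -9.6 kcal/mol, becomes -23.8 kcal/mol in free energy: the correction amounts to -14.2 kcal/mol.

One molecule ends as two, so vibration has turned into free motion: the entropy term alone comes to -12.1 kcal/mol; zero-point energy and thermal enthalpy make up the other -2.1 kcal/mol of the correction.

Class aside, over 8,144 computed steps in which one molecule becomes two, none larger than 24 non-hydrogen atoms, the median of the corrections is -15.1 kcal/mol and four in five fall between -17.1 kcal/mol and -13.3 kcal/mol; for a similar step of a class not counted here: take 15.1 kcal/mol off its electronic reaction energy; margin 2.0 kcal/mol. That margin comes from the steps counted, most of which lose a small molecule, and does not hold for every class: many steps that split a molecule take off about 18 kcal/mol.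

Within the class, over 172 counted steps, the correction has its median at -13.4 kcal/mol; -14.3 kcal/mol to -13.1 kcal/mol holds four of five; the step told here stands inside that range.

The class's rule gives a further step's reaction energy in free energy as its electronic reaction energy less 13.4 kcal/mol, give or take 0.9 kcal/mol, as far as that range reaches from the median; it is the correction's spread that the margin measures: how accurate the reaction energy is at this level is another matter.

This step by the coarser rule: -24.7 kcal/mol, against -23.8 kcal/mol from the calculation, a gap of 0.9 kcal/mol, inside that rule's margin of 2.0 kcal/mol.

The class's rule, worked likewise: -9.6 kcal/mol less 13.4 kcal/mol gives -23.0 kcal/mol, 0.8 kcal/mol from the computed -23.8 kcal/mol, inside the class's margin of 0.9 kcal/mol; of the two the class's rule lands nearer.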